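`N[c:1]1[n:7][cH:2][c:8]([CH3:6])[o:5]1`

Look with me at the ring of six reacting atoms at the saddle point: C1, N7, C2, C8, O5, and with them the methyl carbon C6. You start from `N[c:1]1[n:7][cH:2][c:8]([CH3:6])[o:5]1`, a drawn ring of five atoms that bears an amino group on C1 and the methyl group C6 on C8. What comes out? Two fragments, `[O:5]=[C:8]=[CH:2][CH3:6]` and `N[C:1]#[N:7]`.

Now read the bonds off the structures. C1-O5 breaks and C2-N7 breaks, and these two cuts divide the molecule. C1 and N7 stay joined and leave with the amino group. On the other fragment, O5 stays on C8. What happens to the methyl group? C6-C8 breaks and C6-C2 forms, so the methyl carbon ends up on the neighbouring carbon. Count with me: three bonds break, one bond forms, all in the same step.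

How high is the saddle point of such a step, and how does the number depend on the level at which you ask? Before any energy you need the convention: what follows is electronic energy at B3LYP-D3(BJ)/def2-SVP in the gas phase wherever nothing else is named, with each barrier counted from the minimum at the reactant end of the path. The saddle point and the minima on both sides were optimised at that level, and the other two levels are single points on those structures.

Take the barriers in turn, beginning with the level of the geometry itself and its partner in the same basis set: keeping the structures of the saddle point and of the minima on both sides as B3LYP-D3(BJ)/def2-SVP gave them, the barrier in electronic energy above the minimum at the reactant end of the path in the gas phase is 96.7 kcal/mol at B3LYP-D3(BJ)/def2-SVP, 97.0 kcal/mol at B3LYP/def2-SVP and 96.1 kcal/mol at M06-2X/def2-TZVP.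

Now the reaction energies, in the same order of levels. The geometry's own level yields a 35.5 kcal/mol reaction energy in electronic energy between the minima at the two ends of the path at B3LYP-D3(BJ)/def2-SVP in the gas phase. Next you have a 34.7 kcal/mol reaction energy in electronic energy between the minima at the two ends of the path at B3LYP/def2-SVP//B3LYP-D3(BJ)/def2-SVP in the gas phase. The third level returns a 34.1 kcal/mol reaction energy in electronic energy between the minima at the two ends of the path at M06-2X/def2-TZVP//B3LYP-D3(BJ)/def2-SVP in the gas phase.

What is left are the shifts of the barrier against the geometry's own level. Set against B3LYP-D3(BJ)/def2-SVP, B3LYP/def2-SVP//B3LYP-D3(BJ)/def2-SVP moves the barrier, counted from the minimum at the reactant end of the path, by 0.4 kcal/mol, which counts as about the same, both in electronic energy in the gas phase. Set against B3LYP-D3(BJ)/def2-SVP, M06-2X/def2-TZVP//B3LYP-D3(BJ)/def2-SVP moves the barrier, counted from the minimum at the reactant end of the path, by 0.6 kcal/mol, which counts as about the same, both in electronic energy in the gas phase.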